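`C[N-:9][N+:2]#[C:3]C(F)(F)F.C[CH:5]=[CH2:7]>>C[N:9]1[N:2]=[C:3](C(F)(F)F)[CH2:7][C@@H:5]1C`

`C[N-:9][N+:2]#[C:3]C(F)(F)F.NC(=O)[CH:5]=[CH2:7]>>C[N:9]1[N:2]=[C:3](C(F)(F)F)[CH2:7][C@@H:5]1C(N)=O`

Each of the two reactions drawn here, read from left to right, is a 1,3-dipolar cycloaddition of a nitrile imine to an alkene.

The single change between the two structures is the group on C5: a methyl group in the methyl member, a carbamoyl group in the carbamoyl member. The nitrile imine is the same molecule in both reactions, a chain of C3, N2 and N9 with a trifluoromethyl group on C3 and a methyl group on N9. N2 carries a formal positive charge, N9 a formal negative charge, and C3-N2 is drawn as a triple bond. The alkene is propene in the methyl member and acrylamide in the carbamoyl member; in each, C7 is a methylene end, double-bonded to C5. Two bonds form in both reactions, C3-C7 and N9-C5, and no bond breaks as drawn. In the products, C3-N2 is a double bond, C7-C5 is a single bond, and the formal charges are gone. The varied group sits directly on C5, an atom that gains a bond to N9, and none of its own bonds form or break. Both products are pyrazolines, with a ring of five atoms: N9, N2, C3, C7 and C5. C5 is a stereocentre, bearing hydrogen, N9, C7 and the varied group.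

All barriers here are electronic energies in the gas phase; both levels are asked on one set of geometries, optimised at B3LYP-D3(BJ)/def2-SVP; at 1.0 kcal/mol or less a gap counts as too close to call; both members' barriers are counted from the separated molecules.

At M06-2X/def2-TZVP, the methyl member has a barrier of 7.9 kcal/mol and the carbamoyl member one of 5.5 kcal/mol: the two lie 2.4 kcal/mol apart, and the carbamoyl member has the lower barrier.

The methyl member comes to a barrier of 6.5 kcal/mol at ωB97M-V/def2-TZVP, the carbamoyl member to one of 4.1 kcal/mol, a gap of 2.4 kcal/mol with the carbamoyl member as the lower.

The barriers move by -1.4 kcal/mol for the methyl member and by -1.4 kcal/mol for the carbamoyl member between M06-2X/def2-TZVP and ωB97M-V/def2-TZVP; the gap, the carbamoyl member's barrier less the methyl member's, stays at -2.4 kcal/mol: no move, to the tenth.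

Over 115 counted pairs, made of 134 reactions of this class, a single barrier moves by a median of 1.4 kcal/mol, the gap of a pair by a median of 0.2 kcal/mol, signs left aside; eight of ten gaps keep within 0.4 kcal/mol; counted over the 83 pairs whose gap is called at M06-2X/def2-TZVP: the same order at ωB97M-V/def2-TZVP in 81, the other order in none, too close to call in 2; the count holds this pair too.

When a further pair of the class is taken up, the gap at M06-2X/def2-TZVP stands for the gap at ωB97M-V/def2-TZVP, give or take 0.4 kcal/mol in eight cases of ten; a barrier by itself moves by 1.4 kcal/mol in the median, at least twice as far as a gap (0.2 kcal/mol); the 0.4 kcal/mol comes from the spread of the gaps' moves and holds nothing of the error of either level.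

This pair's own move of the gap, 0.0 kcal/mol, lies within the 0.4 kcal/mol of eight in ten; the carbamoyl member has the lower barrier at M06-2X/def2-TZVP and at ωB97M-V/def2-TZVP alike: the order holds.

How often such an estimate holds was counted on some computed cases of the class; for further cases it may hold less often.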